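`C[C:9](=[CH:8]/N)/[C:4](N)=[CH:2]\C`

One bond to make, C8-C2, and three to rework, C4-C2, C4-C9 and C9-C8, all in `C[C:9](=[CH:8]/N)/[C:4](N)=[CH:2]\C>>C[C:9]1=[C:4](N)[CH:2](C)[CH:8]1N`. What changes in this step is this: a carbon-carbon bond forms, a carbon-carbon single bond becomes a double bond and two carbon-carbon double bonds become single bonds; the class of this step holds steps that start from one molecule, taken from a public data set and computed anew, that share one pattern of such changes with it. The class takes in which changing bonds share an atom and leaves out all else in a structure; in size the members go up to 10 non-hydrogen atoms.

The reactant is an open-chain diene, four carbons in a row: C8, C9, C4, C2. Its two double bonds are C9-C8 and C4-C2, with the single bond C4-C9 between them. C8 and C2 are the chain ends. C8 carries one hydrogen and an amino group, and C2 carries one hydrogen and a methyl group. The inner atoms carry no hydrogen: C9 has a methyl group and C4 has an amino group. C8-C2 forms, joining the two chain ends. C9-C8 drops to a single bond, C4-C2 drops to a single bond, and C4-C9 rises to a double bond. At the saddle point the reacting atoms form a ring of four atoms. The product is a cyclobutene, a carbocycle of four atoms with C4-C9 as its one double bond. Its two saturated ring carbons are C8, now bearing a hydrogen and the amino group, and C2, now bearing a hydrogen and the methyl group.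

Gas phase, electronic energies, barriers from the minimum at the reactant end of the path; the geometries come from B3LYP-D3(BJ)/def2-SVP. +3.4 kcal/mol: by so much this step's barrier moves from B3LYP-D3(BJ)/def2-SVP, 48.8 kcal/mol, to ωB97M-V/def2-TZVP, 52.2 kcal/mol. The class's own record, 388 steps computed alike: a median move of +1.2 kcal/mol, eight of ten from -0.1 kcal/mol to +2.5 kcal/mol: this step lies over the upper end of that span. Here the allowance outweighs the class's median move, +1.2 kcal/mol; for a next step of this class computed alike, add the class's median to its barrier at B3LYP-D3(BJ)/def2-SVP and allow 1.3 kcal/mol either way for the barrier at ωB97M-V/def2-TZVP: the sum lay that near in eight of ten or more of the steps counted. With nothing added this step's barriers at B3LYP-D3(BJ)/def2-SVP and at ωB97M-V/def2-TZVP lie 3.4 kcal/mol apart; once the median is added the distance is 2.2 kcal/mol (the sum: 50.0 kcal/mol): outside the allowance. This step belongs to the 388 steps counted.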